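Begin at the reactant end of the path, before any bond has started to change. The molecule in front of you is `[SiH3]C/C=C\c1cccnc1`, and with labels on the reacting atoms the whole reaction reads `c1cncc(/[CH:8]=[CH:2]\[CH2:7][SiH3:4])c1>>c1cncc([C@@H:8]([SiH3:4])[CH:2]=[CH2:7])c1`. The step drawn here, read from left to right, is a 1,3-silyl shift of an allylsilane.

What do you see on the left? A pyridine ring carries a chain of three carbons, attached through the ring carbon that lies two bonds from the ring nitrogen. C8 is the chain carbon bonded to that ring carbon, and it holds one hydrogen. C8 is double-bonded to C2, which also holds one hydrogen. C2 is singly bonded to C7, a methylene carbon. C7 carries the silyl group through Si4, and this silicon holds three hydrogens.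

And on the right? You find the same ring, the same three chain carbons and the same silyl group, joined in a new way. C8 now holds four different groups: the pyridine ring, one hydrogen, the silyl group and C2. It is drawn as a stereocentre with one configuration. C2 is double-bonded to C7, and C7 has become a terminal methylene end, so a vinyl group stands on C8.

Which bonds change? The Si4-C8 bond forms. The Si4-C7 bond breaks. C7-C2 rises to a double bond. C2-C8 drops to a single bond. Each carbon of the chain keeps the hydrogens it had, and the silyl group keeps its three.

What does the step bear at its reacting atoms? The pyridine ring stands directly on C8, the carbon that receives silicon. C7, the carbon that gives up silicon, carries two hydrogens and C2 in the product. C2 sits between them and bears one hydrogen on both sides. The ring nitrogen carries no substituent and stands outside the bonds that change. No atom has a formal charge on either side of the reaction.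

How far a bond has come means the share that it has made of its change in Wiberg bond order between the path's two ends; energies are electronic, at B3LYP-D3(BJ)/def2-SVP, in the gas phase, counted from the minimum at the reactant end of the path. This step's barrier is 47.5 kcal/mol and its reaction energy +4.6 kcal/mol. The saddle point has Si4-C8 at 2.40 Å (bond order 0.22) and Si4-C7 at 2.42 Å (bond order 0.21). 49%: so far, on the mean, the two forming and breaking bonds have come at the saddle point; over 45 steps of the class, computed alike, the median is 52%, and the middle eight tenths run from 50% to 54%: this step lies at the lower edge of that span, within a point of its end. Of these steps the half with a reaction energy of +4.2 kcal/mol or under has its saddle points at a median of 51%, the other half at 53%: in this class the bonds have come less far at the saddle points of the less uphill steps; this step is of the more uphill half. Three classes, computed alike and ordered by their median reaction energies, each with that median and, behind it, the median of how far the bonds have come at its saddle points: 83 steps of the kind an addition of a singlet carbene to an alkyne (a cyclopropene forms): -66.5 kcal/mol, 25%; 68 steps of the kind a [2+2] cycloaddition of two ketenes to a cyclobutane-1,3-dione: -27.8 kcal/mol, 39%; this step's own class, 45 steps: +4.2 kcal/mol, 52%. In 0 of every 100 steps of this step's class the bond that stands in Si4-C8's place is further along at the saddle point than the one in Si4-C7's, in 100 the other way round; in 0 the two are level or no call can be made; in this step Si4-C7 is the further along. Eight of ten or more of the steps of this step's class keep within 2 points of its median; allow for as much on a next step of the class; less far the less uphill that next step is.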